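`C1CC1[C:5]#[N+:6][O-:3].C[C:2]1=[CH:1]C1`

The ring of atoms in which the bonds change has five members: C5, N6 and O3 come from one molecule, C2 and C1 from the other. C5, N6 and O3 stand in a row in `C1CC1[C:5]#[N+:6][O-:3]`. Here C5 is triply bonded to N6, N6 carries a formal plus charge, O3 carries a formal minus charge, and C5 also bears a cyclopropyl group. C2 and C1 are the two doubly bonded carbons of `C[C:2]1=[CH:1]C1`, which is methylcyclopropene, a three-membered carbon ring whose third atom is a methylene carbon. C2 bears the methyl group and C1 bears a hydrogen. The two molecules join into one, and no atom is lost. C5-C2 forms, joining the carbon with the cyclopropyl group to the carbon with the methyl group. O3-C1 forms in the same step, joining the oxygen to the carbon with the hydrogen. C5-N6 drops to a double bond, and C2-C1 drops to a single bond. In the drawn product, neither N6 nor O3 carries a formal charge. That product is `C[C@@:2]12C[C@@H:1]1[O:3][N:6]=[C:5]2C1CC1`, a bicycle. Its new five-membered ring runs C2, C1, O3, N6, C5, and the three-membered ring with the methylene carbon shares C2 and C1 with it. Each group stays on its atom. The methyl group is on C2, which now has four carbon neighbours. The hydrogen is on C1, which now also carries O3. The cyclopropyl group is on C5, which is now bonded to C2 and doubly bonded to N6. C2 and C1 are both stereocentres as drawn.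

This reaction's class has a card, which rests on 54 reactions of our own computing; each is, as drawn, a 1,3-dipolar cycloaddition of a nitrile oxide to an alkene, and has a path that joins its two ends; all of them pair a nitrile oxide with a cyclopropene. A barrier counts from the separated molecules; all energies are electronic, at ωB97M-V/def2-TZVP//B3LYP-D3(BJ)/def2-SVP in the gas phase. The card's median barrier is 9.7 kcal/mol, and eight of ten of its barriers lie between 8.6 kcal/mol and 12.7 kcal/mol. With each member left out in turn, the median of the others misses its barrier by 1.4 kcal/mol on the mean and comes within two kcal/mol for 70% of them. Left out in its turn, this reaction is given 9.7 kcal/mol. Calculated, the barrier is 11.8 kcal/mol. That lies inside the span of the card's middle eight tenths. The estimate is 2.1 kcal/mol too low; this miss is larger than the card's mean error, 1.4 kcal/mol. At the saddle point, for C5-C2 eight of ten of the card's reactions have 2.26 Å to 2.31 Å, the card estimates 2.28 Å, and the calculation gives 2.30 Å; for O3-C1 eight of ten of the card's reactions have 2.35 Å to 2.52 Å, the card estimates 2.43 Å, and the calculation gives 2.37 Å. By how far its bonds have changed, this is an early transition state.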